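With any pair of partners I start from what sits on the atoms that have to react. The diene `C[Si](C)(C)[C:8]([CH:6]=[CH2:1])=[CH2:3]` carries a trimethylsilyl group on C8, one of its two inner carbons, and C8 is bonded directly to the methylene end C3. The other inner carbon, C6, bears one hydrogen and is bonded to the second methylene end, C1. Each of those ends has two hydrogens and no other group. The alkyne `N#C[C:9]#[C:4]C#N` has a cyano group on each of its two carbons, C9 and C4. Across the arrow stands `C[Si](C)(C)[C:8]1=[CH:6][CH2:1][C:9](C#N)=[C:4](C#N)[CH2:3]1`. As drawn, from left to right, this step is a Diels-Alder reaction with an alkyne as the dienophile.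

Reading the labels across the arrow, each methylene end of the diene finds one alkyne carbon. C1-C9 forms, and C3-C4 forms. These are the two new carbon-carbon single bonds. In the diene, C1-C6 and C8-C3 are drawn as double bonds, and each drops to a single bond. C6-C8, drawn as a single bond in the diene, rises to a double bond. C9-C4, a triple bond in the alkyne, becomes a double bond. At the saddle point the reacting atoms C1, C6, C8, C3, C4 and C9 form a ring of six atoms. The product has a new six-membered carbon ring with two double bonds in it: the trimethylsilyl group stands on one carbon of the first, and a cyano group stands on each carbon of the second.

Counted from the separated molecules: electronic energies, gas phase, geometries from B3LYP-D3(BJ)/def2-SVP throughout. The barrier of this step: 8.5 kcal/mol at B3LYP-D3(BJ)/def2-SVP; 13.4 kcal/mol at ωB97M-V/def2-TZVP; the move, +4.9 kcal/mol. Of its class 78 steps are computed alike: for them that move has a median of +5.5 kcal/mol, and eight of ten lie between +3.9 kcal/mol and +7.8 kcal/mol: this step lies inside that span. The barrier at B3LYP-D3(BJ)/def2-SVP with the class's median added came within 2.3 kcal/mol of the barrier at ωB97M-V/def2-TZVP in eight of ten or more of these steps: allow for as much on a next step of the class. Held against this step: the sum, 14.0 kcal/mol, lies 0.6 kcal/mol from the barrier at ωB97M-V/def2-TZVP, 13.4 kcal/mol: inside the allowance.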